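Take the bonds to be made and broken in `[H]/N=[CH:7]\[C:8](=C)C.O[OH:6]>>C=[CH:8]C.[H]/N=[CH:7]\[O:6]O`: C8-H6 forms, C7-O6 forms, O6-H6 breaks and C8-C7 breaks. The steps classed with this one are steps that start from two molecules, taken from a public data set and computed anew; they share one pattern of bonds with it: a carbon-hydrogen bond forms, a carbon-oxygen bond forms, a carbon-carbon bond breaks and a hydrogen-oxygen bond breaks. The class takes in which changing bonds share an atom and leaves out all else in a structure; in size the members go up to 10 non-hydrogen atoms. One molecule, `[H]/N=[CH:7]\[C:8](=C)C`, is an imine whose nitrogen carries a hydrogen. C7 is the imine carbon: it has a double bond to that nitrogen, one hydrogen of its own and a single bond to C8. C8 is an alkene carbon, with a double bond to a terminal methylene group and a methyl group as its third neighbour. The partner, `O[OH:6]`, is hydrogen peroxide: two oxygens joined by a single bond, each with one hydrogen. O6 is one of these oxygens and H6 is the hydrogen it carries. At the saddle point C8, C7, O6 and H6 form a ring of four atoms. In `C=[CH:8]C`, which is propene, C8 bears the former H6 in the place of C7, beside its methylene and methyl groups. In `[H]/N=[CH:7]\[O:6]O`, C7 bears O6 in the place of C8, and O6 carries the other oxygen with its hydrogen, a hydroperoxy group on the imine carbon. On geometries from B3LYP-D3(BJ)/def2-SVP throughout: electronic energies in the gas phase, with barriers from the separated molecules. From M06-2X/def2-TZVP to ωB97M-V/def2-TZVP this step's barrier goes from 81.8 kcal/mol to 80.8 kcal/mol: by -1.0 kcal/mol. The 69 steps of its class computed alike show -0.3 kcal/mol in the median for that change, eight of ten between -1.3 kcal/mol and +0.2 kcal/mol: this step lies inside that span. A small median move, -0.3 kcal/mol: the allowance is what to mind; what carries over to a next step computed alike is the barrier at M06-2X/def2-TZVP plus the class's median, with an allowance of 1.0 kcal/mol, as an estimate of the barrier at ωB97M-V/def2-TZVP: of the steps counted, eight of ten or more bear that out. This step's own barriers, 81.8 kcal/mol at M06-2X/def2-TZVP and 80.8 kcal/mol at ωB97M-V/def2-TZVP, differ by 1.0 kcal/mol; the class's median added gives a sum of 81.5 kcal/mol, 0.7 kcal/mol away: within the allowance. The 69 steps counted include this step.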